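At the reactant end of the path every bond stands as drawn on the left of this reaction: `C/[N:7]=[N+:1](\C)[N-:9]C(=O)C(F)(F)F.C[CH:3]=[CH2:4]>>C[N:7]1[N:1](C)[N:9](C(=O)C(F)(F)F)[CH2:4][C@H:3]1C`.

The step drawn here, read from left to right, is a 1,3-dipolar cycloaddition of an azimine to an alkene.

What is the azimine, atom by atom? It is a chain of three nitrogens, N7, N1 and N9. N7 carries a methyl group and is joined to N1 by a double bond. N1 is the central atom of the chain; it carries a second methyl group and the formal positive charge. N9 is joined to N1 by a single bond and carries the formal negative charge. It also bears a trifluoroacetyl group, a carbonyl carbon with a trifluoromethyl group on it. The two ends of the chain therefore carry different groups: a methyl group on N7, the trifluoroacetyl group on N9.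

What is the alkene? It is propene, `[CH2:4]=[CH:3]C`, and its double bond joins C3 to C4. C3 bears a methyl group and one hydrogen. C4 is the methylene end, with two hydrogens.

Which atoms meet? The labels on the product answer that: N7 is bonded to C3, and N9 is bonded to C4. The nitrogen with the methyl group thus joins the carbon with the methyl group, and the nitrogen with the trifluoroacetyl group joins the methylene end. Two bonds form, N7-C3 and N9-C4.

What becomes of the two double bonds? N7-N1 drops to a single bond, and C3-C4 drops to a single bond. The formal charges on N1 and N9 are gone from the drawn product.

What stands at the other end of the path? The product is `C[C@@H:3]1[CH2:4][N:9](C(=O)C(F)(F)F)[N:1](C)[N:7]1C`, a saturated five-membered ring of three nitrogens in a row and two carbons. Each nitrogen keeps the group it carried in the azimine. C3 keeps its methyl group and is now a stereocentre, drawn with one configuration.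

That leaves the point between the two ends, the saddle point, which has the endo shape. How far along the path does it lie?

How far a bond has come means the share that it has made of its change in Wiberg bond order between the path's two ends; energies are electronic, at B3LYP-D3(BJ)/def2-SVP, in the gas phase, counted from the complex of the two partners. 13.9 kcal/mol is the barrier, -28.6 kcal/mol the reaction energy. The saddle point in numbers: N7-C3 2.14 Å (bond order 0.40) and N9-C4 2.10 Å (bond order 0.37).

On the mean the two forming bonds have come 39% of their way at the saddle point; the 202 steps of its class computed alike show a median of 39%, eight of ten between 34% and 42%: this step lies inside that span. These steps split at their median reaction energy, -29.3 kcal/mol: the more downhill half has its saddle points at a median of 37%, the other half at 39%: in this class the bonds have come less far at the saddle points of the more downhill steps; this step is of the less downhill half. Three classes, computed alike and ordered by their median reaction energies, each with that median and, behind it, the median of how far the bonds have come at its saddle points: a 1,3-dipolar cycloaddition of an azomethine ylide to an alkene, 259 steps: -43.0 kcal/mol, 27%; this step's class, 202 steps: -29.3 kcal/mol, 39%; a four-electron ring opening of a 1-azetine, 330 steps: -6.0 kcal/mol, 47%. On a next step of this step's class allow for 5 points to either side of the class's median: eight of ten or more of its steps lie within that; less far the more downhill that next step is.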